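The forecaster had the drawn structures, the bonds that change, the level and the medium in front of it, and it had nothing from the calculation: no energy, no length, no bond order. The step in question is `COc1ccc([C:4]2=[CH:3][CH2:6][O:8][C:9](=O)[C@H:1]2C)cc1>>COc1ccc(/[C:4]([CH:3]=[CH2:6])=[CH:1]\C)cc1.O=[C:9]=[O:8]`. The step drawn here, read from left to right, is a retro-hetero-Diels-Alder loss of carbon dioxide from a 3,6-dihydro-2-pyranone to a diene.

On the drawing, the six-membered ring runs C1, C4, C3, C6, O8, C9 and back to C1. C4 carries the methoxyphenyl group, C1 carries the methyl group, and C9 is the carbonyl carbon of the ester group inside the ring. C3 and C4 share the ring's double bond. Two bonds break, C1-C9 and C6-O8. C9 leaves with O8 and its carbonyl oxygen as carbon dioxide, so O8-C9 rises to a double bond. C1-C4 and C3-C6 each rise to a double bond and C4-C3 drops to a single bond, so the carbons C1, C4, C3 and C6 end up as a diene with the aryl group on C4.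

The forecaster reasoned that the methoxyphenyl group on C4 would conjugate with the new diene as it develops. It thought that this delocalisation would lower the cost of breaking the two sigma bonds. The forecaster expected the methyl group on C1 to give a slightly more stabilised carbon as C1-C9 lengthens. The forecaster inferred a figure for the barrier from these points. The forecaster pictured both breaking bonds stretched beyond their normal lengths with the fragments still unseparated. It concluded that the transition state would be central. The forecaster expected C1-C9 to be a little longer than C6-O8 at that point, because carbon-carbon bonds should be longer to begin with and should break later.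

The calculation locates a saddle point with a single imaginary frequency of 450i cm-1. Take the carbon-carbon bond to the carbonyl group: the optimised structures have C1-C9 measuring 1.53 Å at the reactant end of the path and C1-C9 measuring 1.74 Å at the transition state. The forecast of 2.25 Å for C1-C9 is 0.51 Å longer than the calculated value. On the oxygen side of the ring, the same two points carry C6-O8 measuring 1.43 Å at the reactant end of the path and C6-O8 measuring 2.20 Å at the transition state. The forecast of 2.05 Å for C6-O8 is 0.15 Å shorter than the calculated value and counts as a hit. The guess that C1-C9 would be a little longer than C6-O8 at the transition state does not hold: C6-O8 is the longer of the two.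

How far has each bond travelled at the saddle point? By bond order is meant the Wiberg bond order in the IAO basis, by charge the IAO charge, at B3LYP-D3(BJ)/def2-SVP. The two breaking bonds stand at C1-C9 with a bond order of 0.65 at the transition state and C6-O8 with a bond order of 0.27. C1-C9 has made 31% of its change in bond order, and C6-O8 has made 71% of its change in bond order. The two breaking bonds have made 51% of their change in bond order on average. The blind forecast that the transition state would be central holds: this is a central transition state. The path runs in one stage, with a synchronicity of 0.61 at the transition state. Among the carbons of the coming diene, the saddle point shows C1-C4 with a bond order of 1.19 at the transition state, C3-C6 with a bond order of 1.53 and C4-C3 with a bond order of 1.36. The departing fragment has O8-C9 with a bond order of 1.50. The ring oxygen stands at -0.33 e on O8 at the reactant end of the path beside -0.45 e on O8 at the transition state.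

What remains is the energy of the step. The level is PBE0-D3(BJ)/def2-TZVP//B3LYP-D3(BJ)/def2-SVP in the gas phase and the energies are given in enthalpy, unless something else is named; a barrier is counted from the minimum at the reactant end of the path. The step as a whole comes to a reaction energy of -0.9 kcal/mol in enthalpy between the minima at the two ends of the path at PBE0-D3(BJ)/def2-TZVP//B3LYP-D3(BJ)/def2-SVP in the gas phase. How high is the climb to the saddle point? With the saddle point and the minima on both sides kept as optimised at B3LYP-D3(BJ)/def2-SVP, the barrier in enthalpy above the minimum at the reactant end of the path in the gas phase comes to 32.0 kcal/mol at B3LYP-D3(BJ)/def2-SVP, 30.8 kcal/mol at B3LYP-D3(BJ)/6-31G(d), 29.0 kcal/mol at B3LYP-D3(BJ)/def2-TZVP, 40.3 kcal/mol at ωB97X-D/def2-SVP and 34.7 kcal/mol at PBE0-D3(BJ)/def2-TZVP. The blind forecast of 33.0 kcal/mol for the barrier in enthalpy above the minimum at the reactant end of the path at PBE0-D3(BJ)/def2-TZVP//B3LYP-D3(BJ)/def2-SVP in the gas phase lies 1.7 kcal/mol under the calculated value and counts as a hit.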